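What does the four-membered ring do in `COC(OC)[C:7]1=[CH:3][CH2:4][CH2:5]1>>COC(OC)[C:7]([CH:3]=[CH2:4])=[CH2:5]`, and how high is the barrier for it?

Start with the bonds. C4-C5 breaks, C4-C3 rises to a double bond, C7-C5 rises to a double bond, and C3-C7 drops to a single bond. Those four changes are the whole reaction, so let us walk round the ring and find each of them in the structures.

In the reactant the ring holds four carbons: C7, C3, C4 and C5. C7 carries the side group, a carbon with two methoxy groups and one hydrogen. In the ring, C7 is joined to C3 by the double bond and to C5 by a single bond. C3 has one hydrogen. C4 and C5 each have two hydrogens, and C4-C5 is the ring bond opposite the double bond.

Now take C4-C5 away. The ring is gone, and what remains is an open chain of the same four carbons, running C5, C7, C3, C4. C4 and C5 have each lost a carbon partner, and each still has one carbon neighbour, C3 for C4 and C7 for C5. Each of these pairs is joined by a double bond in the product. Every carbon holds four bonds. C3 and C7 therefore give up the double bond between them, and the chain ends up with two double bonds joined through C3-C7, with C4 and C5 as its methylene ends.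

C4-C3 and C7-C5 are already present in the reactant, so no pair of carbons becomes newly bonded. No hydrogen moves, and the side group stays on C7 with its carbon-oxygen bonds untouched.

That leaves your second question, the height of the path between these two structures.

Energies are electronic, at B3LYP-D3(BJ)/def2-SVP; the barrier is counted from the minimum at the reactant end of the path; each number in a solvent rests on single points at the gas-phase geometries and is set against the gas phase; 0.5 kcal/mol or less counts as about the same. For this ring opening the calculation gives a barrier of 35.8 kcal/mol in the gas phase. In the conductor-like model acetonitrile lowers the barrier by 0.2 kcal/mol and toluene lowers it by 0.1 kcal/mol: both count as about the same as in the gas phase. In SMD acetonitrile raises the barrier by 0.7 kcal/mol and toluene raises it by 0.9 kcal/mol. Between the conductor-like model and SMD the barrier differs most for toluene: by 1.0 kcal/mol, SMD's being the higher. Charges are IAO charges. The labelled atoms are C7, which carries the side group, and C3, C4 and C5, the other ring carbons of the reactant as drawn; at them C4-C5 breaks, C4-C3 and C7-C5 rise to double bonds, and C3-C7 drops to a single bond. At the transition state the labelled atoms bear about as much charge, signs aside, as at the reactant end of the path. Take 100 steps computed alike whose labelled atoms bear about as much charge, signs aside, at the transition state: acetonitrile in the conductor-like model lowers the barrier in 51 of them, leaves it about the same in 33 and raises it in 16; this step is among the 33 with about the same barrier; in SMD acetonitrile raises this step's barrier.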